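On seeing `c1cnc(/C=C2\CCc3c(C2=O)ccc[c:8]3[O-:6])cc1.[CH3:3][Br:4]>>[O:6]([c:8]1cccc2c1CC/C(=C\c1ncccc1)C2=O)[CH3:3].[Br-:4]`, the forecaster pictured a backside attack of O6 on C3, with bromide leaving from the opposite side. As drawn, the step is an SN2 attack on an alkyl halide by an aryloxide. What can be read off before anything is computed? The substrate `c1cc[c:8]([O-:6])c2c1C(=O)/C(CC2)=C/c1ccccn1` carries a formal negative charge on O6, and O6 is bonded to the ring carbon C8. The bromomethane `[CH3:3][Br:4]` has Br4 on C3. The bond O6-C3 forms and the bond C3-Br4 breaks.

What would set the height of the barrier? The forecaster reasoned that an open methyl carbon and a good leaving group should favour the step. It judged the aryloxide to be much less reactive than a simple alkoxide, because its charge should spread into the ring. The forecaster thought the ketone would withdraw charge through the ring and through field effects. The large conjugated framework was thought to disperse the charge further and tame the oxygen, but this appeal to conjugation is mistaken: the ketone is meta to O6, so resonance cannot carry the charge beyond the benzene ring. What would fix the lengths? The forecaster reasoned that the step should release energy, since the new oxygen-methyl bond should be strong and bromide a very stable anion. It inferred a transition state somewhat early to balanced. It expected C3-Br4 to be stretched there, and it expected O6-C3 to be well longer than in the product.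

Before any number can be weighed, what kind of number is it? Values are gas-phase free energy (1 atm, 298 K, low modes treated after Grimme), measured from the partners' complex, save where noted. OrbMol v2 (a neural network potential) produced both geometries and energies. How high is the step? The calculated step has a barrier of 12.9 kcal/mol, and the blind forecast of 14.0 kcal/mol for the barrier lies 1.1 kcal/mol over the calculated value. A single starting conformer stands behind the barrier.

How far have the two bonds changed at the transition state? GFN2-xTB supplied the Wiberg bond orders and the charges. The saddle point shows an O6-C3 bond order of 0.33 in the transition state and a C3-Br4 bond order of 0.57. What of the bond from O6 into the ring, drawn single on both sides? The same picture has a C8-O6 bond order of 1.29. Has charge moved between the partners? The substrate has given up charge at the transition state, and the bromomethane has taken up charge at the saddle point.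

That leaves the lengths. How long is the breaking bond? The two pictures give C3-Br4 of length 1.96 Å at the start of the path and C3-Br4 measuring 2.36 Å at the transition state. The guess of 2.32 Å for C3-Br4 is 0.04 Å shorter than the calculated value. And the forming bond? The optimised structures give O6-C3 of length 1.43 Å at the end of the path and O6-C3 measuring 2.03 Å in the transition structure. The guess of 2.02 Å for O6-C3 is 0.01 Å shorter than the calculated value. The potential was trained to match ωB97M-V/def2-TZVPD.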